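`C[Si](C)(C)[c:5]1o[cH:1][cH:4][cH:9]1.FC(F)[CH:2]=[O:3]`

Let me read the drawing. I have a furan with a trimethylsilyl group on C5, `C[Si](C)(C)[c:5]1o[cH:1][cH:4][cH:9]1`, and an aldehyde with a difluoromethyl group on C2, `FC(F)[CH:2]=[O:3]`. C5 is bonded to the ring oxygen and to C9. C1 is the other ring carbon beside that oxygen, and it carries hydrogen. C2 is the carbonyl carbon and O3 is its oxygen.

Now the step as drawn: `C[Si](C)(C)[c:5]1o[cH:1][cH:4][cH:9]1.FC(F)[CH:2]=[O:3]>>C[Si](C)(C)[C@:5]12O[C@H:1]([CH:4]=[CH:9]1)[C@H:2](C(F)F)[O:3]2`. C1-C2 forms. C5-O3 forms. C2-O3 drops to a single bond. C1-C4 and C9-C5 drop to single bonds. C4-C9 rises to a double bond. The second member is `CC[c:5]1o[cH:1][cH:4][cH:9]1`, with an ethyl group on C5 and nothing else altered. I fix the position of the change: the group stands on C5, an atom that gains a bond.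

What should that swap do? The forecaster reasoned that the furan would supply electrons to the aldehyde. It expected positive charge to gather on C5 as O3 approached. It reasoned that an ethyl group would stabilise that charge on its own carbon. It thought a silyl group on that carbon would give no such help. It expected the three methyls of the silyl group to press against the closing oxygen too. The forecaster concluded that the ethyl member would have the lower barrier, and it guessed a size for the gap.

I need a convention now: unless the sentence names something else, read every energy as electronic energy at ωB97M-V/def2-TZVP on geometries from B3LYP-D3(BJ)/def2-SVP in the gas phase and every barrier as measured from the separated molecules. The blind forecast that the ethyl member would have the lower barrier holds: the barrier in electronic energy above the separated molecules at ωB97M-V/def2-TZVP//B3LYP-D3(BJ)/def2-SVP in the gas phase for the ethyl member, 13.8 kcal/mol, is lower than that for the trimethylsilyl member, 15.1 kcal/mol. Between the two members, the barrier in electronic energy above the separated molecules at ωB97M-V/def2-TZVP//B3LYP-D3(BJ)/def2-SVP in the gas phase of the trimethylsilyl member lies 1.3 kcal/mol above that of the ethyl member. As for the size of that gap, the blind forecast of 2.0 kcal/mol for the gap by which the ethyl member would lie below the other, both barriers taken in electronic energy above the separated molecules at ωB97M-V/def2-TZVP//B3LYP-D3(BJ)/def2-SVP in the gas phase, came out 0.7 kcal/mol too large, which counts as a hit.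

Now I go inside each transition state. For the trimethylsilyl member the reacting atoms form a ring of six atoms, endo. For the ethyl member they form a ring of six atoms, endo. I need a second convention here: by bond order is meant the Wiberg bond order in the IAO basis, by charge the IAO charge, at B3LYP-D3(BJ)/def2-SVP.

The group stands on C5. The bond that closes there is C5-O3, and I take it now. The two members are about the same in the share of its change in bond order that C5-O3 has made, the charge on C1, the charge on C2 and the charge on O3, all at the transition state. I move on. Next I ask about the other new bond, C1-C2. The share of its change in bond order that C1-C2 has made at the transition state of the trimethylsilyl member, 73%, is larger than that at the transition state of the ethyl member, 63%. I compare the two new bonds inside each member. Within the ethyl member, C1-C2 is further along than C5-O3 at the transition state of the ethyl member. Now the trimethylsilyl member: C1-C2 is further along than C5-O3 at the transition state of the trimethylsilyl member. Where does each saddle point sit on the path? The transition state is central in both members.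

Back to the atom that carries the group, C5. The charge on C5 at the transition state of the trimethylsilyl member, 0.05 e, is more negative than that at the transition state of the ethyl member, 0.33 e.

Then I ask where the step ends. The reaction energy in electronic energy between the separate, relaxed molecules of the two sides at ωB97M-V/def2-TZVP//B3LYP-D3(BJ)/def2-SVP in the gas phase for the trimethylsilyl member, -0.7 kcal/mol, is higher than that for the ethyl member, -7.1 kcal/mol.

One check remains on the barriers: the barrier in electronic energy above the separated molecules at B3LYP-D3(BJ)/def2-SVP in the gas phase for the ethyl member, 11.9 kcal/mol, and that for the trimethylsilyl member, 12.6 kcal/mol, are about the same.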